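What has to be made and broken in `C[B:3](C)[C@H:2]1[CH:8]=[CH:7][CH:6]=[C:1]1C1CC1>>C[B:3](C)[C@@H:8]1[CH:2]=[C:1](C2CC2)[CH:6]=[CH:7]1`, and how high is the barrier for it?

One bond has to be made, B3-C8, and one has to be broken, B3-C2. The step drawn here, read from left to right, is a [1,5]-sigmatropic shift of a boryl group around a cyclopentadiene ring.

Let us read the reactant slowly, label by label. It is a cyclopentadiene: a five-membered carbon ring of C1, C2, C6, C7 and C8. C2 is the one saturated ring carbon, and it carries a hydrogen and the boron atom B3. B3 has three bonds in all: two to the carbons of its methyl groups and one to C2. The ring has two double bonds, C8-C7 and C6-C1, joined through the single bond C7-C6. C2 has two ring neighbours. C1 is the neighbour that carries the cyclopropyl group, and C8 is the neighbour that carries a hydrogen, as do C7 and C6.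

Now the ring bonds. C2-C1 rises to a double bond, and so does C7-C6. C8-C7 drops to a single bond, and so does C6-C1.

In the product, the saturated ring carbon is C8, which bears a hydrogen and B3 with its two methyl groups. C2 bears a hydrogen and stands between C8 and C1, and C1 still carries the cyclopropyl group. Reactant and product are isomers, built from the same atoms.

Both barriers are electronic energies in the gas phase, counted from the reactant at its lowest located minimum, on geometries from B3LYP-D3(BJ)/def2-SVP. The barrier of this step: 3.6 kcal/mol at B3LYP-D3(BJ)/def2-SVP; 3.0 kcal/mol at ωB97M-V/def2-TZVP; the move, -0.6 kcal/mol. The 38 steps of its class computed alike show -1.2 kcal/mol in the median for that change, eight of ten between -2.2 kcal/mol and -0.5 kcal/mol: this step lies inside that span. A next step of this class computed alike: its barrier at B3LYP-D3(BJ)/def2-SVP plus the class's median, give or take 1.0 kcal/mol, is what to expect at ωB97M-V/def2-TZVP: it held in eight of ten or more of these steps. On this step itself 3.6 kcal/mol with the median added gives 2.4 kcal/mol, 0.6 kcal/mol from the 3.0 kcal/mol at ωB97M-V/def2-TZVP: within that allowance; without the median added the miss is 0.6 kcal/mol; this step is one of the 38 steps counted.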